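The one bond that has to form in `COc1ccc(/[NH+:7]=[CH:8]\c2c([nH]c(=O)n([C@H]3O[C@H](CO)[C@@H](C3)O)n2)=O)cc1.[c:1]1([nH:5]c[cH:9][cH:2]1)C.[O-]P(=O)(Oc1ccccc1)Oc1ccccc1>>O1[C@H](n2c([nH]c(c(n2)[C@H:8]([C@@H:2]2[CH:9]=C[NH+:5]=[C:1]2C)[NH:7]c2ccc(OC)cc2)=O)=O)C[C@H]([C@H]1CO)O.c1ccccc1OP([O-])(=O)Oc1ccccc1` is C8-C2, and no bond is drawn as breaking. In kind, the step is an addition of an indole or pyrrole to an iminium ion, with a phosphate beside both. The drawn structures show changes in neighbouring bonds as well. N7-C8 falls to a single bond. C2-C1 and C2-C9, ring bonds of the pyrrole in the reactants, each drop to a single bond, and C1-N5 becomes double.

What sits on the reacting atoms? C8 carries one hydrogen and a six-membered ring holding three nitrogen atoms and two carbonyl groups; one nitrogen of that ring bears a five-membered ring containing oxygen, with a hydroxyl and a hydroxymethyl group. N7 is the protonated nitrogen, with one hydrogen and a para-methoxyphenyl group. In the pyrrole, C2 carries one hydrogen and lies between C1 and C9, C1 bears the methyl group, and N5 carries one hydrogen. In the product, C2 is bonded to C8, C1, C9 and hydrogen, the protonated nitrogen is N5, and N7 is a neutral amine nitrogen. The diphenyl phosphate is drawn the same on both sides.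

How long is C8-C2 in the transition structure, and how long in the product? The calculation shows C8-C2 of length 2.00 Å at the transition state, and C8-C2 measuring 1.62 Å at the product end. In what follows, Wiberg bond orders were computed with GFN2-xTB. How far has each changing bond moved at the saddle point? The new bond shows a C8-C2 bond order of 0.46 at the transition state, and the link between N7 and C8 shows an N7-C8 bond order of 1.31. Within the pyrrole ring the optimised structure shows a C2-C1 bond order of 1.17, a C2-C9 bond order of 1.17 and a C1-N5 bond order of 1.44.

How high is the saddle point, and where does the step finish in energy? A neural network potential named OrbMol v2 yielded energies and coordinates. Throughout, values are gas-phase electronic energy, measured from the minimum on the reactant side, unless said otherwise; at the start of the path the molecules form a single complex. The step has a barrier of 10.9 kcal/mol. Its balance comes to a 6.5 kcal/mol reaction energy, between the minima at either end, with the products together as an ion pair. The path began from one initial conformer. The potential was built to copy ωB97M-V with def2-TZVPD. To agree with DFT on steps of this kind, the energy of the saddle point was raised by four tenths of a kcal/mol.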